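What sits on the reacting atoms? One molecule is `Fc1ccc([C:5]#[N+:9][CH2-:8])cc1`. Its carbon C5 carries a fluorophenyl ring and is joined to N9, which bears the formal positive charge, and N9 is joined to the methylene end C8, which bears the formal negative charge. The other molecule is `C/[CH:1]=[CH:2]\CC#N`, a cis alkene. Its carbon C1 carries a methyl group and its carbon C2 carries a cyanomethyl group, with the cyano group one carbon away from C2.

Which bonds can form? Each of the two carbon ends, C5 and C8, can take either alkene carbon, and that choice makes the fork. On path 1, C5-C1 and C8-C2 form: `Fc1ccc([C:5]#[N+:9][CH2-:8])cc1.C/[CH:1]=[CH:2]\CC#N>>C[C@H:1]1[C:5](c2ccc(F)cc2)=[N:9][CH2:8][C@H:2]1CC#N`. On path 2, C5-C2 and C8-C1 form: `Fc1ccc([C:5]#[N+:9][CH2-:8])cc1.C/[CH:1]=[CH:2]\CC#N>>C[C@@H:1]1[CH2:8][N:9]=[C:5](c2ccc(F)cc2)[C@@H:2]1CC#N`. Two bonds form on each path, and on each the alkene bond between C1 and C2 drops to a single bond and the triple bond between C5 and N9 drops to a double bond. Path 1 leads to `C[C@H]1C(c2ccc(F)cc2)=NC[C@H]1CC#N` and path 2 leads to `C[C@@H]1CN=C(c2ccc(F)cc2)[C@@H]1CC#N`. Each product is a five-membered ring with a carbon-nitrogen double bond.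

What could tell the two apart? The forecaster reasoned that the new bond from C5 would be further along at the transition state than the one from C8. The forecaster thought that whatever sat on the alkene carbon attacked by C5 would be felt most strongly. The forecaster judged that the pull of the cyanomethyl group on the alkene would be small and would not decide the matter. Path 1 should keep the two large groups apart, with C5 on the methyl-bearing C1 and the slim C8 on C2. Path 2 would put the fluorophenyl ring and the cyanomethyl group on adjacent ring carbons, and the forecaster mistakenly reasoned that the cis geometry would force them close, though that geometry only keeps the methyl and cyanomethyl groups on the same side. The forecaster argued that the supposed contact with the fluorophenyl ring would be paid for early and in full. The forecaster expected that path 1 would have the lower barrier.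

For the energies from here on, unless the sentence names something else, read every energy as electronic energy at ωB97M-V/def2-TZVP on geometries from B3LYP-D3(BJ)/def2-SVP in the gas phase and every barrier as measured from the separated molecules. On the barriers themselves, the blind forecast that path 1 would have the lower barrier does not hold: the barrier in electronic energy above the separated molecules at ωB97M-V/def2-TZVP//B3LYP-D3(BJ)/def2-SVP in the gas phase on path 1, 5.8 kcal/mol, and that on path 2, 5.7 kcal/mol, are about the same.

How far apart do the reacting atoms stand at each saddle point? Take the pair that forms on path 1. C8-C2 at the transition state of path 1, 2.55 Å, is longer than C5-C1, 2.35 Å. The pair on path 2 comes next. C5-C2 at the transition state of path 2, 2.41 Å, is shorter than C8-C1, 2.46 Å.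

How far have these bonds come? By bond order is meant the Wiberg bond order in the IAO basis, at B3LYP-D3(BJ)/def2-SVP. At the transition state of path 1, C5-C1 and C8-C2 are about equally far along, and C8-C1 and C5-C2 are about equally far along at the transition state of path 2. As for the place of the saddle point on the way from reactants to product, the transition state is early in both paths. The two paths are about the same in the mean share of their change in bond order that the two forming bonds have made and the synchronicity, all at the transition state.

What do the two rings come to once closed? The reaction energy in electronic energy between the separate, relaxed molecules of the two sides at ωB97M-V/def2-TZVP//B3LYP-D3(BJ)/def2-SVP in the gas phase on path 2, -77.5 kcal/mol, is higher than that on path 1, -78.6 kcal/mol.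

What gap separates the two barriers? The barrier in electronic energy above the separated molecules at ωB97M-V/def2-TZVP//B3LYP-D3(BJ)/def2-SVP in the gas phase of path 2 and that of path 1 lie 0.1 kcal/mol apart, which counts as about the same. Path 2 and path 1 lie too close to name a winner.

And on the level used for the geometries? There, the barrier in electronic energy above the separated molecules at B3LYP-D3(BJ)/def2-SVP in the gas phase on path 1, 2.3 kcal/mol, and that on path 2, 2.0 kcal/mol, are about the same.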